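`COC(=O)C[N+:9]([BH-:7](C)C)=[CH2:8]`

When H7 moves from boron to carbon in this adduct, where does the transition state lie between reactant and product, and how high is the climb?

The step as drawn is `COC(=O)C[N+:9]([BH-:7](C)C)=[CH2:8]>>COC(=O)C[N:9]([B:7](C)C)[CH3:8]`. As drawn, from left to right, this step is a hydride shift from boron to carbon in the Lewis adduct of a borane and an imine. The step starts from the Lewis adduct of the borane and the imine, and the B-N bond stays; the saddle point and the path are computed here for that adduct alone, in the gas phase.

In the reactant, N9 carries the positive formal charge and holds three groups: C8 through a double bond, B7, and a methylene group that leads to the methyl ester. B7 carries the negative formal charge and bears two methyl groups and H7. One bond forms, H7-C8, and one breaks, B7-H7. C8-N9 drops to a single bond in the drawing, and C8 ends as a methyl group on N9. H7 has to cross between B7 and C8, and both of these atoms are bound to N9.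

How long are the two reacting bonds at the transition state? The optimised structure has lengths of 1.94 Å for H7-C8 and 1.28 Å for B7-H7 at the transition state. Its reference points are B7-H7 measuring 1.23 Å at the reactant end of the path and H7-C8 measuring 1.09 Å at the product end of the path.

How far has each bond come? Bond orders answer this, and charges are IAO charges and bond orders are Wiberg bond orders in the IAO basis, at B3LYP-D3(BJ)/def2-SVP. The same structure has a bond order of 0.11 for H7-C8 at the transition state and a bond order of 0.77 for B7-H7. H7-C8 has made 11% of its change in bond order, and B7-H7 has made 19% of its change in bond order. On average the two forming and breaking bonds stand at 15% of their change in bond order.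

What of the two bonds at N9? Here the calculation finds a bond order of 1.51 for C8-N9 and a bond order of 0.60 for B7-N9.

Which motion carries the structure across the saddle point? It has a single imaginary frequency of 352i cm-1. Of the stretching of the two forming and breaking bonds in the imaginary mode, H7-C8 makes up 98%.

Where does that place the structure on the path? The transition state is early, and the path has a single stage.

How high is the climb, and where does the step end? Unless something else is named, barriers are counted from the reactant at its lowest located minimum and given in electronic energy, in the gas phase, at ωB97M-V/def2-TZVP//B3LYP-D3(BJ)/def2-SVP. The climb comes out as a barrier of 26.4 kcal/mol at ωB97M-V/def2-TZVP//B3LYP-D3(BJ)/def2-SVP in the gas phase, in electronic energy, above the reactant at its lowest located minimum. For the end of the step, the calculation has a reaction energy of -37.0 kcal/mol at ωB97M-V/def2-TZVP//B3LYP-D3(BJ)/def2-SVP in the gas phase, in electronic energy, between the reactant and the product, each at its lowest located minimum.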